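How far along its path does the saddle point of this step lie, and where does that place the step among the others of its class? Begin at the reactant end of the path, where every bond is still as drawn on the left of this reaction: `c1coc([C:2]#[CH:8])c1.C[BH:9]C>>C[B:9](C)[C:2](c1ccco1)=[CH2:8]`. The step drawn here, read from left to right, is a hydroboration of an alkyne by a free monomeric borane, boron and hydrogen adding to one side over four centres.

The alkyne, `[CH:8]#[C:2]c1ccco1`, is a furan with an ethynyl group on the ring carbon next to the ring oxygen. The furan is a ring of five atoms, four carbons and one oxygen. Of the two alkyne carbons, C2 carries the furan ring directly and has no hydrogen. C8 is the terminal carbon and carries one hydrogen. The borane, `C[BH:9]C`, has the boron atom B9 bearing two methyl groups and the hydrogen H9. At the reacting atoms, then, the alkyne offers a ring on one carbon and a hydrogen on the other, and the borane offers a boron with two methyl groups beside B9-H9.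

Now trace the atoms to the right side of the reaction. B9 attaches to C2, the carbon that bears the furan ring: C2-B9 forms. H9 passes from boron to the terminal carbon: C8-H9 forms and B9-H9 breaks. C2-C8 is drawn triple on the left and double on the right.

The product, `[CH2:8]=[C:2]([B:9](C)C)c1ccco1`, is a single molecule that holds every atom of the two reactants. C2 has three neighbours there: the ring carbon, C8 and B9. C8 also has three: C2, the former H9 and the hydrogen it carried from the start, and it is now a methylene end. B9 has three as well, its two methyl carbons and C2, having exchanged H9 for C2. The boron and the furan ring thus end on the same carbon of the double bond, and the other carbon bears hydrogens alone. The furan ring and the methyl groups are drawn alike on both sides. The three bonds to watch along the path are C2-B9, C8-H9 and B9-H9.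

At B3LYP-D3(BJ)/def2-SVP in the gas phase: electronic energies, counted from the complex of the two partners; a bond's progress is the share made of its change in Wiberg bond order between the path's two ends. The barrier comes to 6.5 kcal/mol, the reaction energy to -49.4 kcal/mol. At the saddle point C2-B9 measures 1.98 Å (bond order 0.38), C8-H9 measures 2.03 Å (bond order 0.06) and B9-H9 measures 1.23 Å (bond order 0.85). The 92 steps of its class, computed alike, have a median of 28% for how far the three forming and breaking bonds have come at the saddle point, and eight of ten lie between 21% and 34%; here it is 18% on the mean: this step lies under the lower end of that span. Of these steps the half with a reaction energy of -48.9 kcal/mol or under has its saddle points at a median of 26%, the other half at 29%: 3 points apart, the more downhill half the less far along, but step by step the tie is weak (a correlation of +0.27 between reaction energy and progress; under +0.50): in this class the two halves do not part clearly; this step is of the more downhill half. Three classes computed alike, in the order of their median reaction energies, each with that median and with the median of how far the bonds have come at its saddle points: this step's class, 92 steps: -48.9 kcal/mol, 28%; a [3,3]-sigmatropic rearrangement of an allylic imidate to an amide (the Overman type), 221 steps: -20.4 kcal/mol, 44%; a selenoxide syn elimination, 78 steps: -6.5 kcal/mol, 46%. A next step of this step's class has 7 points to allow for around the class's median: eight of ten or more of its steps keep within that.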